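`C[C:2](C)=[N+:1](c1cccc(F)c1)[BH3-:8]>>C[CH:2](C)[N:1](c1cccc(F)c1)[BH2:8]`

`C[C:2](C)=[N+:1](Cc1ccccc1)[BH3-:8]>>C[CH:2](C)[N:1](Cc1ccccc1)[BH2:8]`

Taken from left to right as drawn, the one reaction is a hydride shift from boron to carbon in the Lewis adduct of a borane and an imine and so is the other.

The single change between the two structures is the group on N1: the 3-fluorophenyl member carries a 3-fluorophenyl ring at that atom, and the benzyl member carries a benzyl group. On the left-hand side of each reaction stands one molecule. Its N1 is joined to C2 by a double bond and to B8 by a single bond, C2 carries two methyl groups, and B8 carries three hydrogens, H8 among them. N1 bears a formal positive charge and B8 a formal negative charge. On the right-hand side stands again one molecule, now with no formal charges. In both reactions the right-hand side has the new bond H8-C2, which the left-hand side lacks, and the B8-H8 bond is lost, so B8 carries two hydrogens. C2-N1 drops to a single bond. The changed group is bonded to N1 on both sides, and N1 is an atom whose bonds change. In the 3-fluorophenyl member a ring carbon stands directly on N1, and the fluorine stands on the ring position meta to N1. In the benzyl member a methylene carbon stands between N1 and an unsubstituted phenyl ring.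

Reactants and products keep the structures optimised at B3LYP-D3(BJ)/def2-SVP, at whichever level their energy is computed; both reaction energies are defined alike: the difference between the reactant and the product, each at its lowest located minimum, with the left-hand side subtracted; the reaction energies compared are electronic ones, for the gas phase; reaction energies are ranked with their signs, the more negative being the lower, and not ranked at 1.0 kcal/mol or less apart.

At M06-2X/def2-TZVP the reaction energy of the 3-fluorophenyl member is -25.7 kcal/mol and that of the benzyl member -24.0 kcal/mol; the difference comes to 1.7 kcal/mol, and the lower value belongs to the 3-fluorophenyl member.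

At ωB97M-V/def2-TZVP the 3-fluorophenyl member shows a reaction energy of -24.5 kcal/mol, the benzyl member one of -23.2 kcal/mol, so that the 3-fluorophenyl member lies 1.3 kcal/mol lower.

The difference, the benzyl member's reaction energy less the 3-fluorophenyl member's, is what a formal exchange would cost or give: the benzyl member's reaction forwards together with the 3-fluorophenyl member's backwards.

The 3-fluorophenyl member's reaction energy shifts by +1.2 kcal/mol between M06-2X/def2-TZVP and ωB97M-V/def2-TZVP; the benzyl member's shifts by +0.8 kcal/mol: the difference goes from +1.7 kcal/mol to +1.3 kcal/mol, a change of 0.4 kcal/mol.

The count for this class covers 115 pairs built from 80 reactions: the median sizes are 0.6 kcal/mol for the shift of a reaction energy and 0.2 kcal/mol for the change of a difference; in eight pairs out of ten the change stays at 0.4 kcal/mol or less; of 82 pairs with a lower member at M06-2X/def2-TZVP, that member is still the lower at ωB97M-V/def2-TZVP in 78, the other one in none, and the call is too close in 4; that count includes this pair.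

Given a further pair from this class, carry the difference at M06-2X/def2-TZVP over unchanged; eight times out of ten the difference at ωB97M-V/def2-TZVP lies within 0.4 kcal/mol of that; in 78 of the 82 ranked pairs the lower member stays the same; for a single reaction energy the median shift is 0.6 kcal/mol, two times the difference's 0.2 kcal/mol or more; the 0.4 kcal/mol reflects how the differences scatter, not how accurate either level is.

Carried over unchanged, this pair's difference would be off by 0.4 kcal/mol, within the 0.4 kcal/mol allowed; and the 3-fluorophenyl member keeps the lower reaction energy from M06-2X/def2-TZVP to ωB97M-V/def2-TZVP.

How often such an estimate holds was counted on some computed cases of the class; for further cases it may hold less often.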